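How do these two ketenes join into one ring, and which of the new bonds forms first?

Good question, and we can start with nothing but the drawing: `CC[CH:8]=[C:2]=O.CC[C:5](C)=[C:1]=O>>CC[C@H:8]1[C:2](=O)[C@:5](C)(CC)[C:1]1=O`. On the left stands the ketene in which C8 carries an ethyl group and a hydrogen; C8 is double-bonded to C2, and C2 holds the oxygen. Beside it stands the ketene in which C5 carries a methyl group and an ethyl group; C5 is double-bonded to C1, and C1 holds the other oxygen. So each partner brings one carbon with alkyl groups on it and one central carbon with an oxygen on it.

Now compare the two sides of the arrow. On the right C8 is bonded to C1 as well as to C2, and C5 is bonded to C2 as well as to C1. The drawn product has a four-membered ring with its two carbonyl carbons across the ring from one another. Two new bonds form, C8-C1 and C2-C5. C8-C2 drops to a single bond, and so does C5-C1. As drawn, from left to right, this step is a [2+2] cycloaddition of two ketenes to a cyclobutane-1,3-dione.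

Before any number, let us reason as one would from the structures alone. One would expect this ring closure to be uneven between its two bonds. The forecaster reasoned that the central carbon of each ketene should be strongly electrophilic, and that the terminal carbon should carry the nucleophilic part of the system. It expected one terminal carbon to attack the central carbon of the partner, and it expected the second bond to close only afterwards. The forecaster thought C5 should be the more nucleophilic terminal carbon with its methyl and ethyl groups. It reasoned that C2 should be the more electrophilic central carbon of the less substituted ketene. In the forecaster's view C2-C5 should therefore change before C8-C1. The forecaster reasoned that one bond should be advanced at the transition state while the other should still be long, and that this transition state should be central. It concluded that the two bond formations should be separated in time on a single saddle with no minimum between them, and that the path should run in two stages. The forecaster reasoned that the alkyl groups on both ketenes should raise the barrier somewhat over that of the parent system through the forming quaternary centre and a reduced electrophilicity.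

Now let us walk along the path itself. The level is B3LYP-D3(BJ)/def2-SVP in the gas phase and the energies are given in electronic energy, unless something else is named; a barrier is counted from the complex of the two partners. By bond order is meant the Wiberg bond order in the IAO basis, by charge the IAO charge. Two distances are worth watching as we go, C8-C1 and C2-C5.

Where on the path does the highest point come? The transition state comes at 37% of the stretch of the path in which the bonds change. Stop at that saddle and read off both forming bonds. At 37% of the stretch of the path in which the bonds change the electronic energy at B3LYP-D3(BJ)/def2-SVP in the gas phase is 22.2 kcal/mol above the complex of the two partners, with C8-C1 at 1.64 Å (bond order 0.75), C2-C5 at 2.68 Å (0.15).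

How high is that saddle? The climb comes out as a 22.2 kcal/mol barrier in electronic energy above the complex of the two partners at B3LYP-D3(BJ)/def2-SVP in the gas phase, and beside it stands a 24.9 kcal/mol barrier in electronic energy above the complex of the two partners at ωB97M-V/def2-TZVP//B3LYP-D3(BJ)/def2-SVP in the gas phase. The blind forecast of 26.0 kcal/mol for the barrier in electronic energy above the complex of the two partners at B3LYP-D3(BJ)/def2-SVP in the gas phase lies 3.8 kcal/mol over the calculated value.

For the place of the saddle, the blind forecast that the transition state would be central holds: judged by how far the bond changes have come, the transition state is central. Next, set the two forming bonds side by side at that same point. At the transition state, C2-C5 is less advanced than C8-C1. Each bond also has its own place on the stretch. C8-C1 is half changed at 24% of the stretch of the path in which the bonds change, and C2-C5 is half changed at 63% of that stretch. On the sequence you asked about, the blind forecast that C2-C5 would change before C8-C1 along the path does not hold: along the path C2-C5 lags behind C8-C1.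

And the overall shape of the path? The forecast that the path would run in two stages does not hold: along the path the bonds change in one stage.

Now go past the saddle and look at the same two bonds again. At 99% of the stretch of the path in which the bonds change the electronic energy at B3LYP-D3(BJ)/def2-SVP in the gas phase is 3.1 kcal/mol below the complex of the two partners, with C8-C1 at 1.52 Å (bond order 0.94), C2-C5 at 1.68 Å (0.82). At 99% of that stretch the path is not yet at its end: the energy there lies 24.0 kcal/mol above the minimum at the product end of the path. The calculation gives a -27.1 kcal/mol reaction energy in electronic energy between the minima at the two ends of the path at B3LYP-D3(BJ)/def2-SVP in the gas phase.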